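Two bonds have to be made in `CC(C)[N:2]=[N+:5]=[N-:1].c1coc([C:7]#[CH:6])n1>>CC(C)[n:2]1[n:5][n:1][c:7](-c2ncco2)[cH:6]1`: N2-C6 and N1-C7. The step drawn here, read from left to right, is a 1,3-dipolar cycloaddition of an azide to an alkyne. On the left stands the azide `CC(C)[N:2]=[N+:5]=[N-:1]`, with an isopropyl group on N2 and a chain of three nitrogens, N2, N5 and N1, that ends at N1; N5 carries the formal positive charge and N1 the formal negative one. Its partner is the terminal alkyne `[CH:6]#[C:7]c1ncco1`. C6 bears one hydrogen, and C7 is joined to an oxazole at the ring carbon that lies between the oxygen and the nitrogen of that ring. On the right stands one product, `CC(C)[n:2]1[cH:6][c:7](-c2ncco2)[n:1][n:5]1`, a triazole. Its new ring has five members, three nitrogens and two carbons. N1 now bears C7, with the oxazole on it, and N2 bears C6, alongside the isopropyl group. The two formal charges of the azide are absent from the product as drawn. The atom pairs N2-N5, N5-N1 and C6-C7, drawn double, double and triple on the left, stay bonded on the right as bonds of the triazole ring. The energies are electronic, in the gas phase; each reaction energy is taken between the separate, relaxed molecules of the two sides; only the level of the energy changes: the geometries are those of B3LYP-D3(BJ)/def2-SVP. This step's reaction energy reads -78.2 kcal/mol at B3LYP-D3(BJ)/def2-SVP and -70.2 kcal/mol at B3LYP-D3(BJ)/def2-TZVP; that is a shift of +8.0 kcal/mol. Among the 427 steps counted for this class, the shift has its median at +8.2 kcal/mol; +7.1 kcal/mol to +9.3 kcal/mol holds eight of ten; this step, one of those counted, lies inside that span. As to a further step of the class, the reaction energy at B3LYP-D3(BJ)/def2-TZVP is estimated as the one at B3LYP-D3(BJ)/def2-SVP plus 8.2 kcal/mol; the margin is 1.1 kcal/mol (how far the span above reaches from its median); such a margin covers the move from one level to the other and says nothing of the error left at the second. This step by the rule: -78.2 kcal/mol plus 8.2 kcal/mol comes to -70.0 kcal/mol, where B3LYP-D3(BJ)/def2-TZVP gives -70.2 kcal/mol; the difference, 0.2 kcal/mol, is inside the margin.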